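`CO[CH:9]=[C:8]=O.CC(C(C)C)=[C:3]=[O:7]`

Which bonds among C9, C8, C3 and O7 have to be made, and which have to be broken? You can read them off the labelled reaction: `CO[CH:9]=[C:8]=O.CC(C(C)C)=[C:3]=[O:7]>>CO[C@H:9]1[C:8](=O)[O:7]/[C:3]1=C(\C)C(C)C`. The step drawn here, read from left to right, is a [2+2] cycloaddition of two ketenes to a 4-alkylidene beta-lactone (the diketene type).

What are the two molecules on the left? The one holding C9 and C8 is methoxyketene, `CO[CH:9]=[C:8]=O`: C9 carries a methoxy group and one hydrogen and is double-bonded to C8, and C8 is double-bonded to an unlabelled oxygen. The other, `CC(=[C:3]=[O:7])C(C)C`, is also a ketene: C3 is double-bonded both to O7 and to a carbon bearing a methyl group and an isopropyl group. And the right side? You find one product, `CO[C@H:9]1[C:8](=O)[O:7]/[C:3]1=C(\C)C(C)C`, with a four-membered ring of C9, C8, O7 and C3. Which bonds are new? Two bonds form: C9-C3 joins the methoxy-bearing carbon to the central carbon of the other ketene, and C8-O7 joins the central carbon of methoxyketene to the oxygen of the other ketene. What is lost? C9-C8 drops to a single bond, and C3-O7 drops to a single bond. In the product, C8 is the carbonyl carbon of the lactone, and C9, with its methoxy group and hydrogen, is a stereocentre.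

A reaction energy is the difference between the separate, relaxed molecules of the two sides; electronic energies in the gas phase are used throughout; both levels are run on one set of geometries, from B3LYP-D3(BJ)/def2-SVP. This step's reaction energy reads -41.6 kcal/mol at B3LYP-D3(BJ)/def2-SVP and -34.9 kcal/mol at B3LYP-D3(BJ)/def2-TZVP; the shift is +6.7 kcal/mol. In this class, with 134 steps counted, the median shift is +6.4 kcal/mol and eight of ten fall between +5.9 kcal/mol and +7.2 kcal/mol; this step is among those counted and lies inside that span. Given a further step of the class, add 6.4 kcal/mol to its reaction energy at B3LYP-D3(BJ)/def2-SVP to estimate the one at B3LYP-D3(BJ)/def2-TZVP; the margin is 0.8 kcal/mol, as far as that span reaches from the median; that margin is on the change of level alone. For this step the rule yields -41.6 kcal/mol plus 6.4 kcal/mol, that is -35.2 kcal/mol, against -34.9 kcal/mol at B3LYP-D3(BJ)/def2-TZVP, 0.3 kcal/mol away, inside the margin. On the same geometries the more reliable ωB97M-V/def2-TZVP gives this step a reaction energy of -42.0 kcal/mol.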